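The bonds to be made and broken are read off the labelled reaction `C/[N:6]=[C:2](\c1ccccc1)[O:5][c:8]1ccccc1>>C[N:6]([C:2](c1ccccc1)=[O:5])[c:8]1ccccc1`: C8-N6 forms and C8-O5 breaks. As drawn, from left to right, this step is a Chapman rearrangement. The reactant is an aryl imidate, a single neutral molecule in which the carbon C2 carries three substituents: an unsubstituted phenyl ring, the oxygen O5 through a single bond, and the nitrogen N6 through a double bond. N6 has two neighbours, C2 and a methyl group. O5 also has two neighbours, C2 and C8, and C8 is one carbon of a second unsubstituted phenyl ring. The atoms O5, C2 and N6 thus form a chain of three, with this second phenyl ring on O5 at one end and the methyl group on N6 at the other. C8 is the atom that changes partner: it stays in its six-membered ring with its two ring neighbours, and its one bond outside the ring passes from O5 to N6, the other end of the chain. Reactant and product are isomers, and the methyl group and both phenyl rings stay intact. In the same step C2-N6 drops to a single bond and O5-C2 rises to a double bond. The product is a tertiary amide: C2 is now a carbonyl carbon with O5 as its oxygen, and N6 bears three carbons, C2, the methyl carbon and C8. Electronic energies in the gas phase, barriers from the reactant at its lowest located minimum; both levels on geometries from B3LYP-D3(BJ)/def2-SVP. +0.9 kcal/mol: by so much this step's barrier moves from B3LYP-D3(BJ)/def2-SVP, 39.3 kcal/mol, to ωB97M-V/def2-TZVP, 40.2 kcal/mol. Over 102 steps of the class, computed alike, that change has a median of +0.3 kcal/mol; its middle eight tenths run from -0.8 kcal/mol to +1.2 kcal/mol: this step lies inside that span. Between B3LYP-D3(BJ)/def2-SVP and ωB97M-V/def2-TZVP the class's median move is small, +0.3 kcal/mol: on a next step of this class computed alike it is the allowance that counts: 1.1 kcal/mol around the barrier at B3LYP-D3(BJ)/def2-SVP with the median added, as in eight of ten or more of these steps. For this step too the sum came within the allowance: 39.6 kcal/mol, 0.6 kcal/mol from its barrier at ωB97M-V/def2-TZVP.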